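`CCC[C@@H](n1c([n:6][c:4]2[c:11](-[c:5]3[cH:1]cc(n[c:9]3[C:7]([F:10])(F)F)O)[cH:8]cnc12)CC)C`

This molecule has two ring systems: a five-membered ring fused to a six-membered ring, with the two sharing the bond from C4 to an unlabelled carbon, and a separate six-membered ring holding one nitrogen, tied to the fused pair by the single bond C11-C5.

`CCC[C@@H](n1c([n:6][c:4]2[c:11](-[c:5]3[cH:1]cc(n[c:9]3[C:7]([F:10])(F)F)O)[cH:8]cnc12)CC)C`

You asked what happens when that single bond turns, and what it costs.

What happens here is a rotation around the bond that joins two aromatic rings, by way of the flat form. Every figure here comes from a single calculation on this structure. Both geometries and energies were computed with the neural network potential OrbMol v2. Now look at the drawing. The five-membered ring of the fused pair carries an ethyl group and a branched pentyl chain, the lone ring carries a hydroxy group, and all three sit far from the axis. The atoms that matter are the ones flanking it. Next to the axis, C8 bears a hydrogen, C4 belongs to a fused ring, C1 bears a hydrogen and C9 bears a trifluoromethyl group.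

The drawing leaves several questions open. Which atoms must pass each other? How far does the twist travel? How near do the neighbours come? Does the trifluoromethyl group stay put? How much energy does the passage take, and do the two ends sit level?

Take the atoms first. Going through the plane brings C4 past C1 and C8 past C9. In the starting form the twist about C11-C5 is about 55°, at the top of the barrier 0°, in the final form about 55°. At the top of the barrier the torsion angle C4-C11-C5-C9 comes to 180°. The axis and the angle beside it give these values. C11-C5 runs from 1.48 Å through 1.50 Å at the top of the barrier to 1.48 Å. In the starting form the angle C4-C11-C5 is 121°, at the top of the barrier 123°, in the final form 121°.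

Now the two meeting points. N6 is bonded to C4, and H1 is the hydrogen on C1. At the top of the barrier, where C4 meets C1, N6···H1 is down to 1.99 Å. F10 is one of the three fluorines on C7. Where C8 passes C9, the nearest approach is H8···F10 at 2.13 Å. The potential was fitted to ωB97M-V with def2-TZVPD. C9-C7 turns as well on the way. At the top of the barrier the torsion C5-C9-C7-F10 comes to 60°.

That leaves the energies. Barriers start from the first minimum, as gas-phase electronic energy. Counted that way, the passage goes through a saddle point 7.5 kcal/mol above the start. The path was followed from one initial conformer. End minus start comes to 0.1 kcal/mol, and the two count as level. Only this passage was computed, not the one that brings C4 past C9.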